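For the reaction `C1[CH:6]=[CH:3][CH:5]=[CH:4]1.C1CC[C:2](=[S:9])C1>>C1CC[C:2]2(C1)[C@@H:6]1C[C@@H:4]([CH:5]=[CH:3]1)[S:9]2`, the discussion begins at the frontier orbitals of the two molecules: partner A is `[CH:3]1=[CH:6]C[CH:4]=[CH:5]1`, which bears C3, C4, C5 and C6, and partner B is `[S:9]=[C:2]1CCCC1`, which bears C2 and S9. The step drawn here, read from left to right, is a hetero-Diels-Alder reaction of a diene with a thiocarbonyl compound. Partner A has the HOMO of partner A at -6.0 eV at B3LYP-D3(BJ)/def2-SVP and the LUMO of partner A at -0.6 eV at B3LYP-D3(BJ)/def2-SVP. Partner B has the HOMO of partner B at -5.7 eV at B3LYP-D3(BJ)/def2-SVP and the LUMO of partner B at -1.9 eV at B3LYP-D3(BJ)/def2-SVP. Of the two pairings, the gap from the HOMO of partner A to the LUMO of partner B at B3LYP-D3(BJ)/def2-SVP, 4.2 eV, is smaller than the gap from the HOMO of partner B to the LUMO of partner A at B3LYP-D3(BJ)/def2-SVP, 5.1 eV.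

Turning to the drawn structures, partner A and partner B are each five-membered rings. C6 and C4 are the ends of the diene unit in partner A, and a methylene group joins them. C2 carries a double bond to S9 and two ring methylene groups. Two bonds must form, C6-C2 and C4-S9. In the product C3-C5 is a double bond, while C6-C3, C5-C4 and C2-S9 are single bonds.

How long are the two new bonds at the saddle point? The optimised structure has 2.26 Å for C6-C2 and 2.52 Å for C4-S9 at the transition state, and its vibrations include a single imaginary frequency of 354i cm-1. Next come C6-C2 measuring 1.58 Å at the product end of the path and C4-S9 measuring 1.88 Å.

By bond order is meant the Wiberg bond order in the IAO basis, by charge the IAO charge, at B3LYP-D3(BJ)/def2-SVP. How far has each new bond come? The saddle point carries a C6-C2 bond order of 0.36 at the transition state and a C4-S9 bond order of 0.33. As for progress, C6-C2 stands at 38% of its change in bond order, and C4-S9 stands at 35% of its change in bond order. At the transition state, C6-C2 and C4-S9 are about equally far along. The two forming bonds have made 37% of their change in bond order on average at the transition state, and this is an early transition state. Along the path, the path runs in one stage.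

Which partner gives electrons at this point? Partner A has given up 0.15 e of charge at the transition state, and partner B has taken up 0.15 e of charge at the transition state. Among the reacting atoms, the calculation has -0.01 e on C2 at the reactant end of the path and -0.07 e on C2 at the transition state. On the diene side stand -0.14 e on C4 at the reactant end of the path and -0.09 e on C4 at the transition state.

How high is the climb? The level is ωB97M-V/def2-TZVP//B3LYP-D3(BJ)/def2-SVP in the gas phase, the energies are given in electronic energy and a barrier is counted from the separated molecules, unless something else is named. The calculation gives a barrier that comes to 11.7 kcal/mol in electronic energy above the separated molecules at ωB97M-V/def2-TZVP//B3LYP-D3(BJ)/def2-SVP in the gas phase. What does it take to bend the two molecules into this shape, and what returns from their contact? The 12.9 kcal/mol of electronic energy to distort partner A, the 11.9 kcal/mol of electronic energy to distort partner B and the electronic interaction energy of -18.8 kcal/mol between them add up to the barrier of 6.0 kcal/mol in electronic energy above the separated molecules at B3LYP-D3(BJ)/def2-SVP in the gas phase. The step closes with a -27.3 kcal/mol reaction energy in electronic energy between the separate, relaxed molecules of the two sides at ωB97M-V/def2-TZVP//B3LYP-D3(BJ)/def2-SVP in the gas phase.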